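The question is how high the barrier of this step is, and what that number depends on.

In `CN(C)C(=O)[CH:9]=[N+:5]=[N-:8]`, C9 carries one hydrogen and the dimethylamide group, and it is bonded to N5, which is bonded to the terminal N8. In `[CH:1]#[C:6]COCC`, C1 is the alkyne end with its hydrogen, and C6 carries the methylene group bearing the ethoxy group. The reaction as drawn is `CN(C)C(=O)[CH:9]=[N+:5]=[N-:8].CCOC[C:6]#[CH:1]>>CCOC[C:6]1=[CH:1][C@@H:9](C(=O)N(C)C)[N:5]=[N:8]1`. As drawn, from left to right, this step is a 1,3-dipolar cycloaddition of a diazo compound to an alkyne. The bonds C9-C1 and N8-C6 form, C9-N5 drops to a single bond, and the triple bond C1-C6 drops to a double bond.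

From the structures one would expect conjugation with the amide carbonyl to stabilise the diazo partner and raise the barrier. The forecaster judged that the ether oxygen would exert only a mild pull on the alkyne. It reasoned that neither partner would be strongly activated. The forecaster thought the s-trans path reasonable in energy, and it expected the barrier to lie toward the low end for additions of this kind. The forecaster reasoned that replacing the triple bond and the dipole by new sigma bonds and a ring should release a great deal of energy. It thought the unaromatised product ring would temper that gain.

For the numbers, unless something else is named, barriers are counted from the separated molecules and given in electronic energy, in the gas phase, at ωB97M-V/def2-TZVP//B3LYP-D3(BJ)/def2-SVP. The calculation assigns this step a 20.0 kcal/mol barrier at ωB97M-V/def2-TZVP//B3LYP-D3(BJ)/def2-SVP in the gas phase, in electronic energy, above the separated molecules. On the height of the barrier, the blind forecast of 16.0 kcal/mol for the barrier in electronic energy above the separated molecules at ωB97M-V/def2-TZVP//B3LYP-D3(BJ)/def2-SVP in the gas phase came out 4.0 kcal/mol too low.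

The reactant end of the path offers a second zero, and there the saddle point has a 19.5 kcal/mol barrier at ωB97M-V/def2-TZVP//B3LYP-D3(BJ)/def2-SVP in the gas phase, in electronic energy, above the complex of the two partners. The gap between these two zeros appears at the geometry's own level as well. Counted from the complex of the two partners the barrier in electronic energy at B3LYP-D3(BJ)/def2-SVP in the gas phase is 1.8 kcal/mol higher than counted from the separated molecules. One caution: in a basis of this size each partner borrows the other's basis functions once the two are close, which lowers the complex and the transition state by a few kcal/mol against the separated molecules (basis-set superposition).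

The next variable is the level of theory, with the geometries kept. On the geometries optimised at B3LYP-D3(BJ)/def2-SVP, the saddle point's and those of the minima on both sides, the barrier in electronic energy above the separated molecules in the gas phase comes to 15.0 kcal/mol at B3LYP-D3(BJ)/def2-SVP, 17.9 kcal/mol at B3LYP-D3(BJ)/def2-TZVP, 16.8 kcal/mol at PBE0-D3(BJ)/def2-TZVP, 18.5 kcal/mol at ωB97X-D/def2-SVP and 20.0 kcal/mol at ωB97M-V/def2-TZVP. Taking the first of these values as the reference, going from B3LYP-D3(BJ)/def2-SVP to B3LYP-D3(BJ)/def2-TZVP//B3LYP-D3(BJ)/def2-SVP, in electronic energy in the gas phase, raises the barrier, counted from the separated molecules, by 2.9 kcal/mol. Likewise, going from B3LYP-D3(BJ)/def2-SVP to PBE0-D3(BJ)/def2-TZVP//B3LYP-D3(BJ)/def2-SVP, in electronic energy in the gas phase, raises the barrier, counted from the separated molecules, by 1.8 kcal/mol. In the same way, going from B3LYP-D3(BJ)/def2-SVP to ωB97X-D/def2-SVP//B3LYP-D3(BJ)/def2-SVP, in electronic energy in the gas phase, raises the barrier, counted from the separated molecules, by 3.5 kcal/mol.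

Two solvents remain, each with two continuum models. The barrier, counted from the separated molecules, rises by 2.7 kcal/mol on the way from the gas phase into a conductor-like polarizable continuum model of acetonitrile, at B3LYP-D3(BJ)/def2-SVP, in electronic energy. With the second model, the barrier, counted from the separated molecules, rises by 1.8 kcal/mol on the way from the gas phase into the SMD (solvation model based on density) continuum model of acetonitrile, at B3LYP-D3(BJ)/def2-SVP, in electronic energy. For the other solvent, the barrier, counted from the separated molecules, rises by 1.4 kcal/mol on the way from the gas phase into a conductor-like polarizable continuum model of toluene, at B3LYP-D3(BJ)/def2-SVP, in electronic energy. With its second model, the barrier, counted from the separated molecules, moves by 0.6 kcal/mol on the way from the gas phase into the SMD (solvation model based on density) continuum model of toluene, at B3LYP-D3(BJ)/def2-SVP, in electronic energy: the two values count as about the same.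

The step ends with a reaction energy of -52.0 kcal/mol at ωB97M-V/def2-TZVP//B3LYP-D3(BJ)/def2-SVP in the gas phase, in electronic energy, between the separate, relaxed molecules of the two sides. The blind forecast of -45.0 kcal/mol for the reaction energy in electronic energy between the separate, relaxed molecules of the two sides at ωB97M-V/def2-TZVP//B3LYP-D3(BJ)/def2-SVP in the gas phase came out 7.0 kcal/mol too high. The path carries a reaction energy of -50.2 kcal/mol at ωB97M-V/def2-TZVP//B3LYP-D3(BJ)/def2-SVP in the gas phase, in electronic energy, between the minima at the two ends of the path. The geometry's own level gives a reaction energy of -47.0 kcal/mol at B3LYP-D3(BJ)/def2-SVP in the gas phase, in electronic energy, between the minima at the two ends of the path.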